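What is the course of the step `C[C:9]1(C)[C:4](=O)[O:1][C@@H:7]1C#N>>C[C:9](C)=[C:4]=O.N#C[CH:7]=[O:1]`, from the bonds that change to the height of its barrier?

The reactant is a four-membered ring of C9, C4, O1 and C7. C9 carries two methyl groups, C4 carries the carbonyl oxygen outside the ring, and C7 carries the cyano group and one hydrogen. O1 is the ring oxygen, bonded to both C4 and C7. As drawn, from left to right, this step is a [2+2] cycloreversion of a beta-lactone to a ketene and a carbonyl compound. Two bonds break, C9-C7 and O1-C4, and they stand opposite each other in the ring. C9-C4 rises to a double bond in `CC(C)=C=O`, and C7-O1 rises to a double bond in `N#CC=O`.

How long are the two breaking bonds at the transition state? Which of them has come further? How high is the barrier, and where does the step end?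

The starting ring has a C9-C7 distance of 1.57 Å at the reactant end of the path and an O1-C4 distance of 1.38 Å. The optimised saddle point has 2.05 Å for C9-C7 and 2.12 Å for O1-C4 at the transition state. Charges are IAO charges and bond orders are Wiberg bond orders in the IAO basis, at B3LYP-D3(BJ)/def2-SVP. C9-C7 has covered 58% of the way to its product bond order at the transition state, and O1-C4 has covered 78% of the way to its product bond order. The bond order of O1-C4 at the transition state, 0.23, is smaller than that of C9-C7, 0.41. At the transition state, C9-C7 is less advanced than O1-C4. The other two ring bonds, C9-C4 and C7-O1, show a bond order of 1.26 for C9-C4 at the transition state and a bond order of 1.39 for C7-O1.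

Where does this point lie between reactant and products? The two breaking bonds have made 68% of their change in bond order on average, and the transition state is late. The path runs in one stage. The motion across the saddle point comes with a single imaginary frequency of 584i cm-1, and of the stretching of the two breaking bonds in the imaginary mode, O1-C4 makes up 65%.

What happens to the charges on the two atoms that end up in the carbonyl group of `N#C[CH:7]=[O:1]`? O1 has -0.35 e on O1 at the reactant end of the path and -0.52 e on O1 at the transition state. C7 has 0.05 e on C7 at the reactant end of the path and 0.18 e on C7 at the transition state.

The energy comes next. Unless something else is named, barriers are counted from the minimum at the reactant end of the path and given in electronic energy, in the gas phase, at M06-2X/def2-TZVP//B3LYP-D3(BJ)/def2-SVP. For this step the calculation finds a barrier that comes to 60.6 kcal/mol above the minimum at the reactant end of the path, in electronic energy at M06-2X/def2-TZVP//B3LYP-D3(BJ)/def2-SVP in the gas phase. The step closes with a reaction energy of 35.4 kcal/mol between the minima at the two ends of the path, in electronic energy at M06-2X/def2-TZVP//B3LYP-D3(BJ)/def2-SVP in the gas phase.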